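Two bonds have to form and one has to break in `CCO[C:4]#[CH:7].C[S:2][OH:6]>>CCO[C:4](=[CH2:7])[S@@:2](C)=[O:6]`: C7-H6 and C4-S2 form, and O6-H6 breaks. As drawn, from left to right, this step is a syn addition of a sulfenic acid to an alkyne over five centres, giving the vinyl sulfoxide. Partner A is `[CH:7]#[C:4]OCC`, which bears C4 and C7, and partner B is `C[S:2][OH:6]`, which bears S2, O6 and H6. The ethoxy group stands on C4, and C7 carries a hydrogen atom of its own; S2 bears a methyl group and O6. C4 and C7 are joined by a triple bond in partner A and by a double bond in the product, where C7 is a methylene end and C4 holds both the ethoxy group and the sulfur atom; S2-O6 goes from a single to a double bond. Do these changes run through one saddle point, or does an intermediate stand between the two sides? The path has a single stage. The computed saddle point has a single imaginary frequency of 409i cm-1. Which bond stretches most in that mode? C7-H6 makes up 61% of the stretching of the three forming and breaking bonds in the imaginary mode. The optimised structure has lengths of 1.59 Å for C7-H6 and 2.30 Å for C4-S2 and 1.08 Å for O6-H6 at the transition state. The reference lengths are O6-H6 at 0.98 Å at the reactant end of the path, C7-H6 at 1.09 Å at the product end of the path and C4-S2 at 1.84 Å.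

The bond orders are of Wiberg's kind, in the IAO basis and the charges are IAO charges, at B3LYP-D3(BJ)/def2-SVP. How far has each bond come on that scale? C7-H6 has covered 24% of the way to its product bond order at the transition state, and O6-H6 has covered 26% of the way to its product bond order. Along the path O6-H6 and C7-H6 change together. C4-S2 has covered 45% of the way to its product bond order at the transition state, and C4-S2 is further along than C7-H6 at the transition state. Where between reactant and product does the saddle point lie? On average the three forming and breaking bonds stand at 32% of their change in bond order at the transition state, and the transition state is early.

Which partner gives electrons on the way there? Partner B has given up 0.22 e of charge at the transition state, and partner A has taken up 0.22 e of charge at the transition state. S2 carries a charge of 0.32 e on S2 at the reactant end of the path and a charge of 0.62 e on S2 at the transition state. C7 carries a charge of -0.34 e on C7 at the reactant end of the path and a charge of -0.47 e on C7 at the transition state.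

The remaining questions concern energies. Unless something else is named, barriers are counted from the separated molecules and given in electronic energy, in the gas phase, at ωB97M-V/def2-TZVP//B3LYP-D3(BJ)/def2-SVP. What does it cost to bend each partner into shape? The electronic distortion energy of partner B at B3LYP-D3(BJ)/def2-SVP in the gas phase, 9.8 kcal/mol, is smaller than that of partner A, 18.2 kcal/mol. Against that cost stands an electronic interaction energy of -24.4 kcal/mol between the two distorted partners at the transition state at B3LYP-D3(BJ)/def2-SVP in the gas phase. How high is the barrier, then? The calculation gives a barrier that comes to 8.0 kcal/mol in electronic energy above the separated molecules at ωB97M-V/def2-TZVP//B3LYP-D3(BJ)/def2-SVP in the gas phase. Where does the step end? The vinyl sulfoxide lies at the close of the path, with a -40.9 kcal/mol reaction energy in electronic energy between the separate, relaxed molecules of the two sides at ωB97M-V/def2-TZVP//B3LYP-D3(BJ)/def2-SVP in the gas phase.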